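The reactant `O=CCO[CH:3]=[O:7]` is a formate ester. Its formyl carbon C3 carries the hydrogen H3, is doubly bonded to the carbonyl oxygen O7 and is singly bonded to the ester oxygen. That ester oxygen is joined through a methylene group to an aldehyde group, which stands away from the reacting atoms. In the product `O=CC[O+]=[C-:3][OH:7]` the hydrogen sits on O7, and C3 is left with two neighbours, both oxygen atoms; as drawn, C3 bears a negative formal charge and the ester oxygen a positive one. With labels the step is `O=CCO[CH:3]=[O:7]>>O=CC[O+]=[C-:3][OH:7]`. The bond O7-H3 forms, the bond C3-H3 breaks, C3-O7 drops to a single bond, and the bond from C3 to the ester oxygen rises to a double bond as drawn. The three reacting atoms C3, O7 and H3 make up a ring of three atoms at the transition state.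

From the structures alone a forecaster worked toward four guesses. The forecaster reasoned that both the breaking and the forming bond involve the same hydrogen, so that the two changes could not be separated and the path should run in a single stage. It reasoned that trading the formyl bond to hydrogen and the carbonyl double bond for a hydroxyl bond and a divalent carbon should cost much energy. The transition state should therefore come late, in the forecaster's view. The forecaster thought that C3-H3 would have to lengthen before H3 came within bonding distance of O7, so that the rupture of C3-H3 would be the earlier event. For the height of the barrier the forecaster argued from hydrogen shifts of this kind across a carbonyl group, and it thought that the second oxygen on C3 would moderate the value somewhat.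

Two conventions are needed for following the path. For the energies, barriers are counted from the minimum at the reactant end of the path; unless something else is named they are given in electronic energy, in the gas phase, at B3LYP-D3(BJ)/def2-SVP. For the bonds, bond orders are Wiberg bond orders in the IAO basis and charges are IAO charges.

What matters at the reactant end of the stretch is where H3 stands between its two partners: at 1% of the stretch of the path in which the bonds change the electronic energy at B3LYP-D3(BJ)/def2-SVP in the gas phase is 68.6 kcal/mol above the minimum at the reactant end of the path, with O7-H3 at 1.43 Å (bond order 0.08), C3-H3 at 1.16 Å (0.81). The next thing to ask is how high the top of the path lies. The saddle point stands for a barrier of 81.2 kcal/mol in electronic energy above the minimum at the reactant end of the path at B3LYP-D3(BJ)/def2-SVP in the gas phase. On the same geometry, a second functional yields a barrier of 78.9 kcal/mol in electronic energy above the minimum at the reactant end of the path at ωB97M-V/def2-TZVP//B3LYP-D3(BJ)/def2-SVP in the gas phase. Regarding the height, the blind forecast of 72.0 kcal/mol for the barrier in electronic energy above the minimum at the reactant end of the path at B3LYP-D3(BJ)/def2-SVP in the gas phase was 9.2 kcal/mol too low. As to where that top lies along the bond changes, the blind forecast that the transition state would be late does not hold: judged by how far the bond changes have come, the transition state is early.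

Beyond the saddle point the hydrogen is again the atom to watch, now near the product end, where at 98% of the stretch of the path in which the bonds change the electronic energy at B3LYP-D3(BJ)/def2-SVP in the gas phase is 54.6 kcal/mol above the minimum at the reactant end of the path, with O7-H3 at 0.98 Å (bond order 0.77), C3-H3 at 1.63 Å (0.05). The blind forecast that the path would run in one stage holds: the path runs in one stage. Turning to the sequence of the two bonds to H3: the forecast that C3-H3 would change before O7-H3 along the path stays open: the calculation does not settle it.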